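The forecaster could see structures: which atoms are bonded, which groups sit where, and which bonds change. Lengths, bond orders and energies lay out of its sight. The drawn step is `CC[C@:5]12C(C)=[CH:1][C@H:8]([N:9]=[N:7]1)[N:2]=[N:4]2>>CC[c:5]1c(C)[cH:1][cH:8][n:9][n:7]1.[N:2]#[N:4]`.

As drawn, from left to right, this step is a retro-Diels-Alder loss of dinitrogen from the bicyclic adduct of an azine and an alkyne.

Reading the drawing, C5 and C8 are the bridgeheads of the bicyclic reactant, and three two-atom bridges join them. N7 and N9 make up one bridge, N2 and N4 another, and C1 with its methyl-bearing neighbour the third. C5 carries the ethyl group and C8 a hydrogen. Breaking C5-N4 and N2-C8 releases N2 and N4 as dinitrogen. The other six atoms remain as the six-membered ring of the product, with the ethyl and methyl groups on neighbouring carbons.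

From this much, what might one say? The forecaster reasoned that the new nitrogen-nitrogen triple bond should provide a strong driving force. It was thought that the remaining ring would gain stabilization as well. The forecaster argued that azo-bridged bicyclics of this kind should be fragile and that the barrier should be low. The forecaster concluded that so strongly exothermic a step should have an early transition state. Both breaking bonds were expected to go in one motion. The forecaster judged that partial positive or radical character should be better stabilized at the ethyl-bearing C5 than at C8. The forecaster inferred that C5-N4 should be the longer of the two breaking bonds.

What has to be known to test all this? The length of each breaking bond, how far each has come, and the height of the barrier. The starting lengths are needed for a baseline, and the optimised reactant has C5-N4 measuring 1.53 Å at the reactant end of the path and N2-C8 measuring 1.52 Å.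

Is there a true saddle point to measure at? The optimised structure has a single imaginary frequency of 412i cm-1. There the calculation locates C5-N4 measuring 1.69 Å at the transition state. The forecast of 2.15 Å for C5-N4 was 0.46 Å too long. At the same point the structure shows N2-C8 measuring 1.68 Å. The forecast of 2.05 Å for N2-C8 was 0.37 Å too long.

Lengths alone leave open how far the change has gone along the path, and for that a measure of bonding is needed. Charges are IAO charges and bond orders are Wiberg bond orders in the IAO basis, at B3LYP-D3(BJ)/def2-SVP. The two breaking bonds stand at C5-N4 with a bond order of 0.70 at the transition state and N2-C8 with a bond order of 0.72. In the leaving unit the calculation has N4-N2 with a bond order of 2.19, and in the bridge that stays it has N9-N7 with a bond order of 1.82. Around the remaining ring come C5-N7 with a bond order of 1.02, C8-N9 with a bond order of 1.04 and C8-C1 with a bond order of 1.09. On average the two breaking bonds stand at 22% of their change in bond order. The blind forecast that the transition state would be early holds: this is an early transition state.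

What does the motion across the saddle point consist of? C5-N4 makes up 47% of the stretching of the two breaking bonds in the imaginary mode, and N2-C8 makes up 53% of the stretching of the two breaking bonds in the imaginary mode.

That leaves the energies, and a convention has to be fixed for them. Here the level is B3LYP-D3(BJ)/def2-TZVP//B3LYP-D3(BJ)/def2-SVP in the gas phase, energies are told in enthalpy and a barrier is measured from the minimum at the reactant end of the path, save where something else is named. What is the balance between the two ends of the path? The calculation arrives at a reaction energy that comes to -65.6 kcal/mol in enthalpy between the minima at the two ends of the path at B3LYP-D3(BJ)/def2-TZVP//B3LYP-D3(BJ)/def2-SVP in the gas phase.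

The last quantity to settle is the barrier. For this step the calculation gives a barrier of -0.2 kcal/mol in enthalpy above the minimum at the reactant end of the path at B3LYP-D3(BJ)/def2-TZVP//B3LYP-D3(BJ)/def2-SVP in the gas phase. The blind forecast of 12.0 kcal/mol for the barrier in enthalpy above the minimum at the reactant end of the path at B3LYP-D3(BJ)/def2-TZVP//B3LYP-D3(BJ)/def2-SVP in the gas phase was 12.2 kcal/mol too high.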